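The cyanomethyl member: `CC(=O)/[CH:2]=[N+:9](\C)[CH2-:8].N#CC[CH:5]=[CH2:3]>>CC(=O)[C@H:2]1[N:9](C)[CH2:8][CH2:3][C@@H:5]1CC#N`. The methyl member: `CC(=O)/[CH:2]=[N+:9](\C)[CH2-:8].C[CH:5]=[CH2:3]>>CC(=O)[C@@H:2]1[N:9](C)[CH2:8][CH2:3][C@H:5]1C`. Taken from left to right as drawn, the one reaction is a 1,3-dipolar cycloaddition of an azomethine ylide to an alkene and so is the other.

Both members start from one azomethine ylide. Its C2 carries an acetyl group and is doubly bonded to N9, its N9 carries a methyl group and the positive formal charge, and its C8, a methylene end bonded to N9, carries the negative formal charge. Beside it on the left-hand side of each reaction stands a terminal alkene with the double bond C5-C3, in which C3 is the methylene end. The right-hand side of each reaction is a single neutral molecule with a five-membered ring of C2, C5, C3, C8 and N9. Two bonds stand there that the left-hand side lacks: C2-C5 and C8-C3 form. C5-C3 drops to a single bond, the carbon-nitrogen double bond at C2 stands as a single bond, and both formal charges are gone. The one group that is changed stands on C5: a cyanomethyl group in the cyanomethyl member, a methyl group in the methyl member. On each side it sits on C5 itself, an atom whose bonds change: an alkene carbon on the left, a ring carbon on the right. In the cyanomethyl member, one methylene stands between the cyano group and C5.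

Either member's reaction energy is a difference between the separate, relaxed molecules of the two sides: right-hand side less left-hand side; which member has the lower, that is the more negative, reaction energy is said only for differences above 1.0 kcal/mol; the four numbers rest on the structures optimised at B3LYP-D3(BJ)/def2-SVP, on which the harmonic frequencies are computed at the same level; what is compared throughout is the reaction energy at B3LYP-D3(BJ)/def2-SVP in the gas phase; free energy is meant at 298.15 K, with each molecule as an ideal gas at 1 atm; two molecules end as one in both reactions: translation and rotation are given up for vibration, a loss of entropy that the free energy counts and the electronic energy does not.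

The reaction energies in electronic energy are -55.9 kcal/mol (the cyanomethyl member) and -53.7 kcal/mol (the methyl member): a difference of 2.2 kcal/mol, and the cyanomethyl member lies lower.

The cyanomethyl member has a reaction energy of -37.7 kcal/mol in free energy, the methyl member one of -35.7 kcal/mol, so that the cyanomethyl member lies 2.0 kcal/mol lower.

Run the methyl member's reaction forwards and the cyanomethyl member's backwards, on paper: the energy of that exchange is the methyl member's reaction energy less the cyanomethyl member's.

The shifts from electronic energy to free energy are +18.2 kcal/mol (the cyanomethyl member) and +18.0 kcal/mol (the methyl member); the difference between the two changes by 0.2 kcal/mol, from +2.2 kcal/mol to +2.0 kcal/mol.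

For 381 pairs from 354 reactions of the class, the median sizes are 18.6 kcal/mol for the shift of a reaction energy and 0.5 kcal/mol for the change of a difference; in eight pairs out of ten the change stays at 1.0 kcal/mol or less; a lower member can be named in electronic energy in 298 pairs: in free energy the same member is lower in 278, the other in none, and the call is too close in 20; this pair is part of that count.

For one more pair from the class, no correction is applied: the difference in electronic energy is taken over in free energy, and eight times out of ten that misses by 1.0 kcal/mol or less; the ranking is kept in 278 of 298 ranked pairs; the 0.5 kcal/mol of a difference compares with 18.6 kcal/mol for a reaction energy on its own: at least double; the accuracy of the harmonic treatment is not what these counts test.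

This pair: a change of 0.2 kcal/mol in the difference, within the 1.0 kcal/mol that covers eight pairs in ten; in electronic energy as in free energy, the lower reaction energy belongs to the cyanomethyl member.

How often such an estimate holds was counted on some computed cases of the class; for further cases it may hold less often.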